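`[N-:5]=[N+:3]=[O:4].CN(C)C(=O)[C:8]#[CH:2]`

Which bonds have to be made, and which broken, among O4, N3, N5, C2 and C8 in this reaction: `[N-:5]=[N+:3]=[O:4].CN(C)C(=O)[C:8]#[CH:2]>>CN(C)C(=O)[c:8]1[n:5][n:3][o:4][cH:2]1`? The step drawn here, read from left to right, is a 1,3-dipolar cycloaddition of nitrous oxide to an alkyne.

Start on the left of the arrow. Nitrous oxide is a chain of three atoms, O4, N3 and N5, drawn with the double bonds O4-N3 and N3-N5, a formal plus charge on N3 and a formal minus charge on N5. The alkyne partner holds the triple bond C2-C8. What sits on its two ends? C2 carries one hydrogen, and C8 carries the carbonyl carbon of a dimethylamide group. On the right of the arrow stands a single molecule, a five-membered ring with no formal charges. Which bonds are new in it? O4-C2 forms at one end of the chain, and N5-C8 forms at the other. And what is gone? No pair of labelled atoms comes apart. O4-N3, N3-N5 and C2-C8 stand in the ring as ring bonds, where the left side draws double and triple bonds. The dimethylamide group stands on C8, the ring neighbour of N5, and the hydrogen on C2, the ring neighbour of O4.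

The two levels differ in how the energy is computed, not in the structures: the geometries are those of B3LYP-D3(BJ)/def2-SVP; reaction energies are differences between the separate, relaxed molecules of the two sides; the energies are electronic, in the gas phase. At B3LYP/def2-SVP this step's reaction energy is -42.5 kcal/mol; at B3LYP-D3(BJ)/def2-SVP it is -46.5 kcal/mol: the reaction energy shifts by -4.0 kcal/mol. Among the 119 steps counted for this class, the median shift is -4.3 kcal/mol, with eight of ten between -6.0 kcal/mol and -3.9 kcal/mol; among those counted, this step lies inside that span. As to a further step of the class, take 4.3 kcal/mol off its reaction energy at B3LYP/def2-SVP to estimate the one at B3LYP-D3(BJ)/def2-SVP, allowing 1.7 kcal/mol, as far as that span reaches from the median; the margin is on the shift between the two levels alone, not on how accurate either level is. On this step: -42.5 kcal/mol less 4.3 kcal/mol gives -46.8 kcal/mol, where B3LYP-D3(BJ)/def2-SVP gives -46.5 kcal/mol, a gap of 0.3 kcal/mol, inside the margin; if the 4.3 kcal/mol is left out, the gap comes to 4.0 kcal/mol.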